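`CS[CH:5]=[C:2]=O.C1[CH:9]=[CH:6]1`

Do C5-C6 and C2-C9 have to be made, and what becomes of C5-C2 and C9-C6, in `CS[CH:5]=[C:2]=O.C1[CH:9]=[CH:6]1>>CS[C@@H:5]1[C:2](=O)[C@H:9]2C[C@@H:6]12`? The step drawn here, read from left to right, is a [2+2] cycloaddition of a ketene with an alkene to a cyclobutanone.

What is the first molecule? It is a ketene: C5, C2 and an oxygen atom stand in a chain joined by two double bonds, C5-C2 and the carbon-oxygen bond at C2. C5 carries one hydrogen and a sulfur atom, and that sulfur carries a methyl group. C2 carries no hydrogen: its neighbours are C5 and the oxygen.

What is the second molecule? It is cyclopropene, a ring of three carbon atoms. C9 and C6 are joined by the ring's double bond and each bears one hydrogen. The third ring atom is a methylene carbon bonded to both of them.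

Which atoms pair up? C5, the sulfur-bearing end of the ketene, is joined to C6 in the product, so C5-C6 forms. C2, the central carbon of the ketene, is joined to C9, so C2-C9 forms. These are the two new bonds.

What happens to the double bonds? C5-C2 drops to a single bond, and C9-C6 drops to a single bond. The carbon-oxygen double bond at C2 stays as drawn. No bond breaks, and every atom of both molecules ends up in the one product.

What is new in the product? A four-membered ring of C5, C2, C9 and C6 now shares C9-C6 with the three-membered ring. In it, C5 bears the methylthio group and a hydrogen, C2 the carbonyl oxygen, and C9 and C6 a hydrogen each and the methylene carbon. The drawing fixes the configuration at C5, C9 and C6.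

In this class two molecules meet at the saddle point; level, geometries and harmonic frequencies: B3LYP-D3(BJ)/def2-SVP, gas phase; both barriers count from the separated molecules. Added here is the change in zero-point energy, the energy that a molecule's vibrations keep even at absolute zero. A correction of +1.2 kcal/mol leads from 11.8 kcal/mol in electronic energy to 13.0 kcal/mol with zero-point energy. 86 reactions of the class are counted: their median correction is +1.4 kcal/mol, and four of five run from +0.9 kcal/mol to +1.9 kcal/mol. A margin of 0.5 kcal/mol around the electronic barrier plus 1.4 kcal/mol took in at least four in five of these reactions: keep it for a further reaction. Here: 13.2 kcal/mol by the sum, 13.0 kcal/mol by the calculation: 0.2 kcal/mol apart, inside the margin.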